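How far along its path does the saddle point lie when these two ketenes join, and does this step go with the others of its class?

Look first at the groups on and next to the reacting atoms, as drawn in `CCC=[C:5]=[O:6].C[C:2](C)=[C:1]=O>>CC/C=[C:5]1\[O:6][C:1](=O)[C:2]1(C)C`. As drawn, from left to right, this step is a [2+2] cycloaddition of two ketenes to a 4-alkylidene beta-lactone (the diketene type).

The molecule `CCC=[C:5]=[O:6]` is ethylketene. C5 is its central carbon, double-bonded to O6 on one side and on the other to a carbon that bears one hydrogen and the ethyl group. C5 itself carries no alkyl group, and the ethyl group stands one atom away from it. The molecule `C[C:2](C)=[C:1]=O` is dimethylketene. C1 is its central carbon and holds an oxygen atom that has no label. C2 is the end carbon of that ketene and bears two methyl groups and no hydrogen, so every neighbour of C2 is a carbon atom.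

Now the bonds. Two bonds form, and each of them joins one ketene to the other. C2-C5 is a new bond between the methyl-bearing carbon of dimethylketene and the central carbon of ethylketene. C1-O6 is a new bond between the central carbon of dimethylketene and the oxygen of ethylketene. C2-C1 drops to a single bond. C5-O6 drops to a single bond as well.

Follow the atoms round in `CC/C=[C:5]1\[O:6][C:1](=O)[C:2]1(C)C`: C5 is bonded to O6, O6 to C1, C1 to C2, and C2 back to C5, so a four-membered ring closes, with three carbons and one oxygen in it. C2 stands in that ring between C1 and C5 and still carries its two methyl groups. C1 is now a carbonyl carbon, bonded to O6 in the ring. C5 keeps a double bond to the carbon with the ethyl group, and that carbon stands outside the ring. The oxygen of ethylketene ends up inside the ring, and the oxygen of dimethylketene ends up outside it, on C1.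

Energies are electronic, at B3LYP-D3(BJ)/def2-SVP in the gas phase, counted from the complex of the two partners; how far a bond has come means the share made of its change in Wiberg bond order between the path's two ends. The barrier comes to 19.8 kcal/mol, the reaction energy to -29.0 kcal/mol. The saddle point has C2-C5 at 1.67 Å (bond order 0.69) and C1-O6 at 2.45 Å (bond order 0.13). At the saddle point the two forming bonds have come 42% of their way on the mean; its class, 251 steps computed alike, has a median of 33%, with eight of ten from 26% to 44%: this step lies inside that span. Halved at the median of their reaction energies, -30.8 kcal/mol, these steps show a median of 28% at the saddle points of the more downhill half and of 39% in the other half: in this class the bonds have come less far at the saddle points of the more downhill steps; this step is of the less downhill half. Its class beside two others computed alike, in the order of their median reaction energies; each gives that median and the median of how far the bonds have come at the saddle points: 223 steps of the kind a 1,3-dipolar cycloaddition of a nitrone to an alkyne: -43.3 kcal/mol, 31%; this step's own class, 251 steps: -30.8 kcal/mol, 33%; 210 steps of the kind a Diels-Alder reaction of an azine with an alkene: -7.0 kcal/mol, 42%. Of every 100 steps of this step's class 97 have the bond in C2-C5's place further along at the saddle point, 0 the one in C1-O6's place, and in 3 the two are level or no call can be made; in this step C2-C5 is the further along. A next step of this step's class has 11 points to allow for around the class's median: eight of ten or more of its steps keep within that; less far the more downhill that next step is. At the more reliable ωB97M-V/def2-TZVP the median reaction energy for the Diels-Alder reaction of an azine with an alkene would be about -13 kcal/mol in place of -7.0 kcal/mol.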